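Looking at `C(=C\C#CC#CCC[CH:3]=[O:5])/C=C/C=C/[C@@H](O)CCC.C1[CH:7]=[C:2](CCC1)[N:1]1[C@H]([C:11]([OH:4])=O)CCC1>>C(#CC#CCC[C@H:3]([OH:5])[C@H:7]1/[C:2](=[N+:1]2/[C@@H](CCC2)[C:11](=O)[O-:4])CCCC1)/C=C/C=C/C=C/[C@H](CCC)O`, the forecaster thought that C7 would attack C3 while the acid proton H4 would move from O4 to O5.

In kind, the step is an addition of a proline enamine to an aldehyde.

Reading the drawing: the aldehyde carbon is C3, with O5 on it, at the end of a long chain that bears a hydroxyl group, three alkene units and two alkyne units. In the other reactant, N1 belongs to the five-membered proline ring and is joined to C2 of a six-membered ring, where C2 and C7 share the double bond. The acid group of the proline holds C11, and O4 carries H4. Between the drawn sides, C3-C7 and O5-H4 form, and H4-O4 breaks. C2-C7 turns into a single bond, N1-C2 becomes double and C3-O5 drops to a single bond. The drawn product has a positive charge on N1 and a negative charge on O4.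

The forecaster judged the long chain to be a spectator. It reasoned that the nitrogen lone pair would push into the forming iminium. It reasoned that the acid proton would activate the carbonyl in the reactants. The forecaster assumed that the reference state would carry the cost of bringing the partners together. It argued that tightening the ring and separating the charges would make up the remaining cost. It expected the loss of soft modes to add to the electronic barrier.

For the geometry, the forecaster reasoned that the carbon-carbon bond should be well formed but long at the saddle point. The forecaster thought the proton should be in flight because O5 would become strongly basic as the new carbon-carbon bond formed. It pictured H4 near the middle between O4 and O5.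

Now the climb. The measure is gas-phase free energy (298 K and 1 atm, low modes after Grimme), from the complex of the two partners, except where stated. The energies and geometries were obtained with OrbMol v2, a neural network potential. For this step the computation yields a barrier of 14.5 kcal/mol. The blind forecast of 12.0 kcal/mol for the barrier lies 2.5 kcal/mol under the calculated value. Next comes a reaction energy that comes to -0.9 kcal/mol from the first minimum to the last. The barrier rests on a single initial conformer.

Now the forming carbon-carbon bond. The computed structure shows C3-C7 at 2.02 Å in the transition state. The forecast of 2.00 Å for C3-C7 is 0.02 Å shorter than the calculated value. In the product that bond shows C3-C7 measuring 1.56 Å at the end of the path.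

Bond orders are of Wiberg's kind, by GFN2-xTB. Around C3 and C7 the calculation finds C3-C7 with a bond order of 0.41 in the transition structure, C2-C7 with a bond order of 1.35 and C3-O5 with a bond order of 1.46. On the nitrogen and acid side there are N1-C2 with a bond order of 1.37 and O4-C11 with a bond order of 1.25.

Now H4. The reactant side has an H4-O4 distance of 0.98 Å at the reactant end of the path, and the product side has O5-H4 at 0.99 Å at the path's product end. Between them, the saddle point carries O5-H4 with a bond order of 0.19 at the transition state and H4-O4 with a bond order of 0.65. H4-O4 in the transition structure, 1.05 Å, is shorter than O5-H4, 1.46 Å. The blind forecast of 1.25 Å for H4-O4 at the transition state is 0.20 Å longer than the calculated value. The potential approximates ωB97M-V with def2-TZVPD. To match DFT on similar steps, the energy of the saddle point was lowered by three tenths of a kcal/mol.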